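Question: how high is the barrier of the step `C[CH:4]([CH3:9])[S@+:6](C)[CH-:8]c1ccccc1>>C[CH:4]=[CH2:9].C[S:6][CH2:8]c1ccccc1` at each of six levels of theory, and what does going from one level to another do to that number?

The bonds to be made and broken are H9-C8, which forms, and H9-C9 and C4-S6, which both break, while C9-C4 rises to a double bond. In the drawn reactant, S6 bears the formal positive charge and is bonded to C4, to C8 and to a methyl group; C8 bears the formal negative charge and a phenyl group. C4 carries a methyl group and C9, and H9 is bonded to C9. On the product side S6 stays bonded to C8 and to its methyl group, and both formal charges are gone. As drawn, from left to right, this step is an alpha',beta elimination of a free sulfonium ylide over five centres, the ylide carbon taking the beta hydrogen, giving an alkene and a sulfide. The saddle point and the minima on both sides were optimised at B3LYP-D3(BJ)/def2-SVP in the gas phase; every other level here is a single point on those geometries. What does each of those other levels do to the barrier, and how high does the barrier then stand at each one?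

For what comes next, unless the sentence names something else, read every energy as electronic energy at B3LYP-D3(BJ)/def2-SVP in the gas phase and every barrier as measured from the reactant at its lowest located minimum.

Take the dispersion term on its own: at B3LYP-D3(BJ)/def2-SVP, in electronic energy, the D3(BJ) dispersion term moves the barrier, counted from the reactant at its lowest located minimum, by 0.7 kcal/mol: the two values count as about the same. Three of the levels share one functional and differ in basis set, and they come next, one basis set after another. For the first of these basis sets, with B3LYP-D3(BJ)/def2-SVP as the reference, M06-2X/6-31G(d)//B3LYP-D3(BJ)/def2-SVP gives a barrier, counted from the reactant at its lowest located minimum, that is 6.1 kcal/mol higher, in electronic energy in the gas phase. For the second, with B3LYP-D3(BJ)/def2-SVP as the reference, M06-2X/6-311+G(d,p)//B3LYP-D3(BJ)/def2-SVP gives a barrier, counted from the reactant at its lowest located minimum, that is 5.8 kcal/mol higher, in electronic energy in the gas phase. For the third, with B3LYP-D3(BJ)/def2-SVP as the reference, M06-2X/def2-TZVP//B3LYP-D3(BJ)/def2-SVP gives a barrier, counted from the reactant at its lowest located minimum, that is 9.3 kcal/mol higher, in electronic energy in the gas phase. A level with another functional closes the row: with B3LYP-D3(BJ)/def2-SVP as the reference, ωB97X-D/def2-SVP//B3LYP-D3(BJ)/def2-SVP gives a barrier, counted from the reactant at its lowest located minimum, that is 5.7 kcal/mol higher, in electronic energy in the gas phase.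

Now the barriers themselves, in the same order of levels, opening with the level of the geometry. The step has a barrier of 11.5 kcal/mol at B3LYP-D3(BJ)/def2-SVP in the gas phase, in electronic energy, above the reactant at its lowest located minimum. Next to it stands a barrier of 12.2 kcal/mol at B3LYP/def2-SVP//B3LYP-D3(BJ)/def2-SVP in the gas phase, in electronic energy, above the reactant at its lowest located minimum. The three levels that share a functional open with a barrier of 17.6 kcal/mol at M06-2X/6-31G(d)//B3LYP-D3(BJ)/def2-SVP in the gas phase, in electronic energy, above the reactant at its lowest located minimum. The second of the three has a barrier of 17.3 kcal/mol at M06-2X/6-311+G(d,p)//B3LYP-D3(BJ)/def2-SVP in the gas phase, in electronic energy, above the reactant at its lowest located minimum. The third has a barrier of 20.8 kcal/mol at M06-2X/def2-TZVP//B3LYP-D3(BJ)/def2-SVP in the gas phase, in electronic energy, above the reactant at its lowest located minimum. The last level in the row comes to a barrier of 17.2 kcal/mol at ωB97X-D/def2-SVP//B3LYP-D3(BJ)/def2-SVP in the gas phase, in electronic energy, above the reactant at its lowest located minimum.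

How much energy lies between the two sides of the step? Here the order of levels is again the same. The level of the geometry gives a reaction energy of -22.5 kcal/mol at B3LYP-D3(BJ)/def2-SVP in the gas phase, in electronic energy, between the separate, relaxed molecules of the two sides. Next to it stands a reaction energy of -29.3 kcal/mol at B3LYP/def2-SVP//B3LYP-D3(BJ)/def2-SVP in the gas phase, in electronic energy, between the separate, relaxed molecules of the two sides. Of the three levels that share a functional, the first has a reaction energy of -25.8 kcal/mol at M06-2X/6-31G(d)//B3LYP-D3(BJ)/def2-SVP in the gas phase, in electronic energy, between the separate, relaxed molecules of the two sides. The second has a reaction energy of -26.2 kcal/mol at M06-2X/6-311+G(d,p)//B3LYP-D3(BJ)/def2-SVP in the gas phase, in electronic energy, between the separate, relaxed molecules of the two sides. The third has a reaction energy of -22.1 kcal/mol at M06-2X/def2-TZVP//B3LYP-D3(BJ)/def2-SVP in the gas phase, in electronic energy, between the separate, relaxed molecules of the two sides. The last level in the row closes with a reaction energy of -23.8 kcal/mol at ωB97X-D/def2-SVP//B3LYP-D3(BJ)/def2-SVP in the gas phase, in electronic energy, between the separate, relaxed molecules of the two sides.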